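`COC(=O)[N:2]=[N+:7]=[N-:1].CC[C:6](C)=[CH2:4]`

The bonds that have to be made are N2-C4 and N1-C6, and none has to be broken outright; the reaction as drawn is `COC(=O)[N:2]=[N+:7]=[N-:1].CC[C:6](C)=[CH2:4]>>CC[C@@:6]1(C)[N:1]=[N:7][N:2](C(=O)OC)[CH2:4]1`. As drawn, from left to right, this step is a 1,3-dipolar cycloaddition of an azide to an alkene.

The azide is a chain of three nitrogen atoms. N2 carries the methoxycarbonyl group and is bonded to the central N7, which bears the formal positive charge, while the terminal N1 bears the formal negative charge. In the alkene, C4 is the methylene end of the double bond, and C6, at its other end, carries a methyl group and an ethyl group. In the drawn product N2 is bonded to C4, and N1 is bonded to C6.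

Two further changes stand in the drawing: C4-C6 drops to a single bond, and N2-N7 drops to a single bond. N7-N1 is drawn as a double bond on both sides of the arrow. The drawn product holds a five-membered ring. Its atoms N1, N7 and N2 carry no formal charge, and C6 is drawn as a stereocentre. The bonds of the methoxycarbonyl, methyl and ethyl groups are drawn alike on both sides. What remains open is how the energy runs between these two drawn structures.

For what comes next, unless the sentence names something else, read every energy as electronic energy at B3LYP-D3(BJ)/def2-SVP in the gas phase and every barrier as measured from the complex of the two partners. Throughout, bond orders are Wiberg bond orders in the IAO basis.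

The atoms to watch are N2, C4, N1 and C6: at 2% of the stretch of the path in which the bonds change, the electronic energy at B3LYP-D3(BJ)/def2-SVP in the gas phase is 13.5 kcal/mol above the complex of the two partners, with N2-C4 at 2.51 Å (bond order 0.06), N1-C6 at 2.68 Å (0.05).

Where does the transition state lie on this path? The transition state lies at 43% of the stretch of the path in which the bonds change.

How high does it stand? The calculation gives a barrier of 21.0 kcal/mol at B3LYP-D3(BJ)/def2-SVP in the gas phase, in electronic energy, above the complex of the two partners. Beside it stands a barrier of 26.7 kcal/mol at ωB97M-V/def2-TZVP//B3LYP-D3(BJ)/def2-SVP in the gas phase, in electronic energy, above the complex of the two partners.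

How far have the bond changes come at this transition state? Judged by how far the bond changes have come at the transition state, 33% on average (under 40% early, over 60% late), the transition state is early; the per cent of the stretch says where it lies on the way, which is another measure. Along the path the bonds change in one stage.

Beyond the transition state, N2, C4, N1 and C6 are again the atoms to look at: at 98% of the stretch of the path in which the bonds change, the electronic energy at B3LYP-D3(BJ)/def2-SVP in the gas phase is 9.4 kcal/mol below the complex of the two partners, with N2-C4 at 1.61 Å (bond order 0.90), N1-C6 at 1.57 Å (0.91).

From the point at 98% of that stretch the energy has 13.5 kcal/mol yet to fall to the minimum at the product end of the path. The step has a -22.9 kcal/mol reaction energy at B3LYP-D3(BJ)/def2-SVP in the gas phase, in electronic energy, between the minima at the two ends of the path.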